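`C[C:7](C)=[CH:8]N.N[CH:2]=[O:6]`

Two methyl groups sit on C7 and an amino group and a hydrogen on C8 in one molecule, while an amino group and a hydrogen sit on C2 in the other: `C[C:7](C)=[CH:8]N.N[CH:2]=[O:6]>>C[C:7]1(C)[C@H:2](N)[O:6][C@@H:8]1N`. This step is classed by the bonds that change in it: a carbon-carbon bond forms, a carbon-oxygen bond forms, a carbon-carbon double bond becomes a single bond and a carbon-oxygen double bond becomes a single bond; the other members are steps that start from two molecules, taken from a public data set and computed anew, that share this pattern. In the steps of one class the same bonds change and the same ones share an atom; the members have at most 10 non-hydrogen atoms.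

What are the two molecules? The one that holds C7 and C8 is an enamine, an alkene of four carbons whose amino group stands directly on the double bond. Its C7 carries no hydrogen. The one that holds C2 and O6 is formamide, with C2 as the carbonyl carbon and O6 as the carbonyl oxygen.

Which bonds change, and between which atoms? C7-C2 forms, joining the alkene carbon with the two methyl groups to the carbonyl carbon. C8-O6 forms, joining the alkene carbon with the amino group to the carbonyl oxygen. C7-C8 drops to a single bond, and C2-O6 drops to a single bond.

What is new in the product? It is an oxetane, with a new ring of four atoms. C7 bears the two methyl groups and two ring bonds. C2 and C8 each bear an amino group, a hydrogen and O6, and each is drawn with a defined configuration.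

Barriers from the separated molecules, in electronic energy, in the gas phase, on geometries optimised at B3LYP-D3(BJ)/def2-SVP. From B3LYP-D3(BJ)/def2-SVP to ωB97M-V/def2-TZVP this step's barrier goes from 40.9 kcal/mol to 41.5 kcal/mol: by +0.6 kcal/mol. Over 193 steps of the class, computed alike, that change has a median of +1.0 kcal/mol; its middle eight tenths run from -0.5 kcal/mol to +3.1 kcal/mol: this step lies inside that span. A median move of +1.0 kcal/mol is less than the scatter around it: the allowance counts for more than the median; what carries over to a next step computed alike is the barrier at B3LYP-D3(BJ)/def2-SVP plus the class's median, with an allowance of 2.1 kcal/mol, as an estimate of the barrier at ωB97M-V/def2-TZVP: eight of ten or more of the counted steps lay inside. Taken as it is, this step's barrier at B3LYP-D3(BJ)/def2-SVP misses the one at ωB97M-V/def2-TZVP by 0.6 kcal/mol; with the median added the sum reads 41.9 kcal/mol and misses by 0.4 kcal/mol: within the allowance. This step belongs to the 193 steps counted.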